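Bonds to make and break in `C[C@H:6]1[C:4](=[O:2])[CH2:7][CH:8]=[C:3]1c1ccccc1F>>C/[CH:6]=[C:3](\c1ccccc1F)[CH:8]=[CH2:7].[C-:4]#[O+:2]`: C6-C4 and C7-C4 break, and everything else is a change of bond order. The step drawn here, read from left to right, is a cheletropic loss of carbon monoxide from a cyclic ketone to a diene. The reactant is a five-membered carbon ring, read round as C4, C7, C8, C3, C6 and back to C4. C4 is the ketone carbon, with O2 doubly bonded to it. Its two ring neighbours are C6 and C7, and those two ring bonds are the ones that break, so C4 leaves with O2 and nothing else. C7 is a methylene carbon. C8 carries one hydrogen and is joined to C3 by the one carbon-carbon double bond of the ring. C3 carries the ortho-fluorophenyl group, and no bond of that aryl ring changes. C6 is the stereocentre of the ring, with a methyl group and one hydrogen on it. No hydrogen changes its carbon. In the products, C6-C3 rises to a double bond, C8-C7 rises to a double bond and C3-C8 drops to a single bond. The chain C6, C3, C8, C7 is now the diene, with the aryl group on the inner carbon C3, the methyl group on the end carbon C6 and a bare methylene end at C7. The stereocentre is gone, and the C6-C3 double bond is drawn with a defined geometry. C4-O2, double in the ketone, is drawn triple in carbon monoxide, with a formal minus charge on C4 and a formal plus charge on O2. On geometries from B3LYP-D3(BJ)/def2-SVP throughout: electronic energies in the gas phase, with barriers from the reactant at its lowest located minimum. At B3LYP/def2-SVP this step's barrier is 54.1 kcal/mol, at B3LYP-D3(BJ)/def2-SVP 52.9 kcal/mol: a move by -1.2 kcal/mol. Its class, 378 steps computed alike, has a median of -1.1 kcal/mol for that change, with eight of ten from -1.8 kcal/mol to -0.6 kcal/mol: this step lies inside that span. Add the class's median to a barrier at B3LYP/def2-SVP: in eight of ten or more of these steps the sum lay within 0.7 kcal/mol of the barrier at B3LYP-D3(BJ)/def2-SVP; on a next step of the class allow for as much. Tried on this step: 53.0 kcal/mol expected, 52.9 kcal/mol found at B3LYP-D3(BJ)/def2-SVP: off by 0.1 kcal/mol, inside the allowance.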